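At the reactant end of the path, before any bond has started to change, the molecule is an open chain of eight carbon atoms carrying one carbonyl oxygen. The step as drawn is `CCC[C:6](/[CH:4]=[CH:7]\[CH:5]=[CH2:1])=[O:3]>>CCC[C:6]1=[CH:4][CH:7]=[CH:5][CH2:1][O:3]1`. The step drawn here, read from left to right, is a 6 pi electrocyclic ring closure.

The reactant `[CH2:1]=[CH:5]/[CH:7]=[CH:4]\[C:6](=[O:3])CCC` is a ketone. C6 is the carbonyl carbon, doubly bonded to O3, and it has two carbon neighbours: a propyl group on one side and C4 on the other. From C4 the chain runs on through a double bond to C7, through a single bond to C5, and through another double bond to C1, which is a methylene end. The double bond between C4 and C7 is drawn cis, with C6 and C5 on the same side of it. Three double bonds stand in an unbroken row, each joined to the next by a single bond, and the row has O3 at one end and C1 at the other.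

The new bond arises between those two end atoms: C1-O3 forms. No bond breaks in this step. Five other bonds change their order, all within the row. C1-C5 drops to a single bond, C7-C4 drops to a single bond, and C6-O3 drops to a single bond. C5-C7 rises to a double bond, and C4-C6 rises to a double bond. Three double bonds on the left of the arrow thus become two double bonds and one new single bond on the right.

The product `CCC[C:6]1=[CH:4][CH:7]=[CH:5][CH2:1][O:3]1` is a pyran, a six-membered ring of five carbon atoms and one oxygen atom. In it O3 is a ring oxygen with two single bonds, one to C1 and one to C6. C1 is now a ring methylene group, bonded to O3 and C5. C6 is doubly bonded to C4 and still carries the propyl group.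

The propyl group on C6 is the one substituent at the reacting atoms. It stands next to O3 and next to C4, and none of its bonds is among those that change. C4, C7 and C5 each bear one hydrogen, C1 bears two hydrogens, and O3 bears none.

At B3LYP-D3(BJ)/def2-SVP in the gas phase: electronic energies, counted from the minimum at the reactant end of the path; a bond's progress is the share made of its change in Wiberg bond order between the path's two ends. 17.4 kcal/mol up to the saddle point, -4.0 kcal/mol from end to end of the path. At the saddle point C1-O3 measures 1.97 Å (bond order 0.38). There the forming bond has come 38% of its way; in its class, 174 steps computed alike, the median is 40% and eight of ten lie between 37% and 41%: this step lies at the lower edge of that span. Cut in two at their median reaction energy, -22.7 kcal/mol, these steps part so: the more downhill half has its saddle points at a median of 41%, the other half at 39%: in this class the two halves do not part clearly; this step is of the less downhill half. Three classes computed alike, in the order of their median reaction energies, each with that median and with the median of how far the bonds have come at its saddle points: an intramolecular Diels-Alder reaction, 166 steps: -36.3 kcal/mol, 35%; this step's class, 174 steps: -22.7 kcal/mol, 40%; a [1,7]-sigmatropic hydrogen shift, 67 steps: -3.7 kcal/mol, 49%.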